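Which bonds are made and broken between the labelled atoms in the step `O=[N+]([O-])c1cccc(C[C:2]#[CH:7])c1.Cl[B:6](Cl)[Cl:4]>>O=[N+]([O-])c1cccc(C/[C:2](=[CH:7]/[Cl:4])[B:6](Cl)Cl)c1`, and what does each reacting atom carry on each side?

C2-B6 and C7-Cl4 have to be made, and B6-Cl4 has to be broken. The step drawn here, read from left to right, is a haloboration of an alkyne, boron and the halogen adding to one side over four centres.

The left side holds two neutral molecules. One is a benzene ring with two substituents standing meta to each other: a nitro group, drawn with a positive nitrogen and a negative oxygen, and a methylene group that carries the alkyne. In that alkyne, C2 is bonded to the methylene carbon, C7 carries a hydrogen, and C2-C7 is drawn as a triple bond. The other molecule is boron trichloride, in which B6 is bonded to three chlorine atoms, Cl4 among them. The right side holds one neutral molecule, an alkenyl dichloroborane. C2-C7 is drawn there as a double bond. C2 is bonded to the methylene carbon, to C7 and to B6. C7 is bonded to C2, to its hydrogen and to Cl4, an atom that passes from B6 to C7. B6 is bonded to C2 and to two chlorine atoms, three partners on the right side as on the left. Across the double bond, the drawing places Cl4 trans to the methylene carbon.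

The geometries come from B3LYP-D3(BJ)/def2-SVP and stay the same at both levels; each reaction energy is taken between the separate, relaxed molecules of the two sides; all energies are electronic energies in the gas phase. At M06-2X/def2-TZVP this step's reaction energy is -16.2 kcal/mol; at ωB97M-V/def2-TZVP it is -17.5 kcal/mol; the shift is -1.3 kcal/mol. Within the class, over 87 counted steps, the shift has its median at -1.3 kcal/mol; -1.8 kcal/mol to -0.6 kcal/mol holds eight of ten; this step is among those counted and lies inside that span. On a further step of the class, the class's rule gives that step's reaction energy at ωB97M-V/def2-TZVP as the one at M06-2X/def2-TZVP less 1.3 kcal/mol, usually to within 0.7 kcal/mol, that span's farthest reach from its median; such a margin covers the move from one level to the other and says nothing of the error left at the second; a margin of more than half the median (0.7 kcal/mol on 1.3 kcal/mol) leaves the sign of the shift settled in eight cases of ten and its size open between -1.8 kcal/mol and -0.6 kcal/mol: what carries over is which way, not how far. Worked on this step, -16.2 kcal/mol less 1.3 kcal/mol makes -17.5 kcal/mol: the value at ωB97M-V/def2-TZVP, to the tenth; taken over unchanged, the value at M06-2X/def2-TZVP would lie 1.3 kcal/mol from the one at ωB97M-V/def2-TZVP.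

How often such an estimate holds was counted on some computed cases of the class; for further cases it may hold less often.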